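`[H]/[N:4]=[CH:7]\O.C=C(C)[CH2:8][OH:6]`

The bonds to make are C7-H8 and N4-H6, the bonds to break C8-H8 and H6-O6, in `[H]/[N:4]=[CH:7]\O.C=C(C)[CH2:8][OH:6]>>O[CH2:7][NH2:4].C=C(C)[CH:8]=[O:6]`. A carbon-hydrogen bond forms, a hydrogen-nitrogen bond forms, a carbon-hydrogen bond breaks, a hydrogen-oxygen bond breaks, a carbon-oxygen single bond becomes a double bond and a carbon-nitrogen double bond becomes a single bond: this step and the other members of its class, steps that start from two molecules, taken from a public data set and computed anew, share this pattern of bonds. For the class it counts which bonds change and which of them share an atom, nothing else in the molecules; no member has more than 8 non-hydrogen atoms.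

The first molecule is a one-carbon imine with a hydroxyl group on its carbon: C7 is double-bonded to N4 and also bears one hydrogen, and N4 bears one hydrogen. The second is an allylic alcohol. Its C8 is a methylene carbon bearing the hydroxyl oxygen O6, with H6 on O6 and H8 as one of the two hydrogens on C8. C8 is joined to an alkene carbon that carries a methyl group and is double-bonded to a methylene end.

Two hydrogens change partners in this step: H8 goes from C8 to C7, and H6 goes from O6 to N4. At the saddle point the reacting atoms form a ring of six atoms: C7, N4, H6, O6, C8 and H8. C8-O6 rises to a double bond, and C7-N4 drops to a single bond. The products are an amino alcohol, with C7 now bearing two hydrogens and N4 now an amino nitrogen, and an unsaturated aldehyde, with C8 now the aldehyde carbon bearing one hydrogen.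

Geometries from B3LYP-D3(BJ)/def2-SVP; on them electronic energies in the gas phase, barriers from the separated molecules. 31.9 kcal/mol at M06-2X/def2-TZVP, 32.5 kcal/mol at ωB97M-V/def2-TZVP: this step's barrier moves by +0.6 kcal/mol between the two. In its class, 31 steps computed alike, the same change comes to 0.0 kcal/mol in the median and to between -1.0 kcal/mol and +0.5 kcal/mol in eight of ten: this step lies over the upper end of that span. A small median move, 0.0 kcal/mol: what counts on a next step of this class computed alike is the allowance, 1.0 kcal/mol around the barrier at M06-2X/def2-TZVP with the median added: it held in eight of ten or more of these steps. This step itself: 31.9 kcal/mol at M06-2X/def2-TZVP against 32.5 kcal/mol at ωB97M-V/def2-TZVP, 0.6 kcal/mol apart; with the median added 31.9 kcal/mol, 0.6 kcal/mol apart: within the allowance; that allowance is the span's longer side from the median: a step can lie beyond the end nearer the median and within the allowance. This step is itself among the 31 steps counted.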